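Student: How high is the barrier of this step, and what should I allow for on a next step of its kind?

Tutor: Start with the drawing, `C[CH2:5][CH2:8][CH:4]=O>>C[CH:5]=[CH2:8].O=[CH2:4]`: an aldehyde group, with C4 as its carbon, sits at one end of the chain, and a methyl group sits on C5. A carbon-hydrogen bond forms, a carbon-carbon bond breaks, a carbon-hydrogen bond breaks and a carbon-carbon single bond becomes a double bond: this step and the other members of its class, steps that start from one molecule, taken from two public data sets and computed anew, share this pattern of bonds. The sorting looks at the changing bonds and at which of them share an atom, at nothing beyond in the molecule; the members hold up to 10 non-hydrogen atoms.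

The reactant is butanal, a straight chain of four carbons. C4 bears the doubly bonded oxygen and one hydrogen, and it is joined to C8. C8 is a methylene group that links C4 to C5. C5 is a second methylene group, and H5 is one of its two hydrogens. H5 changes carbons: the C5-H5 bond breaks and the C4-H5 bond forms. The C8-C4 bond breaks in the same step, and C5-C8 rises to a double bond. At the saddle point, C4, C8, C5 and H5 form a ring of four atoms. One molecule gives two. Propene has the new double bond, with C5 now bearing the methyl group and one hydrogen and C8 a terminal methylene. Formaldehyde has C4 now bearing two hydrogens beside its oxygen.

Gas phase, electronic energies, barriers from the minimum at the reactant end of the path; the geometries come from B3LYP-D3(BJ)/def2-SVP. 74.8 kcal/mol at B3LYP-D3(BJ)/def2-SVP, 76.4 kcal/mol at ωB97M-V/def2-TZVP: this step's barrier moves by +1.6 kcal/mol between the two. That move has a median of +2.7 kcal/mol in its class (309 steps computed alike) and runs from +0.1 kcal/mol to +5.4 kcal/mol in eight of ten: this step lies inside that span. Take the barrier at B3LYP-D3(BJ)/def2-SVP of a next step computed alike and add the median of its class; the barrier at ωB97M-V/def2-TZVP should lie within 2.7 kcal/mol of that: in the class itself that held for eight of ten or more of the steps. Left as it stands, this step's 74.8 kcal/mol at B3LYP-D3(BJ)/def2-SVP lies 1.6 kcal/mol from its barrier at ωB97M-V/def2-TZVP; adding the median gives 77.5 kcal/mol and leaves 1.1 kcal/mol: within the allowance. This step is one of the 309 steps counted.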